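How high is the barrier in this step between a ketone and an iridium complex? The step reads: `CCN1CCC2(CC1)C[C:2](=[O:3])c1ccc3ccccc3c1O2.[IrH+:5]<-1<-2<-3<-4<-5(<-[c]6([c-]1([c]2(C)[c]4([c]63C)C)C)C)[O:6]CC[NH:1]5C>>CCN1CCC2(CC1)C[C@@H:2]([OH:3])c1ccc3ccccc3c1O2.[Ir+:5]<-1<-2<-3<-45([N:1](CC[O:6]5)C)<-[c]5([c]4([c]3(C)[c]2([c-]51C)C)C)C`. In kind, the step is a transfer of two hydrogens, one from iridium and one from nitrogen, to a carbonyl group. By the drawing, C2-H5 and O3-H1 form while Ir5-H5 and N1-H1 break. Both geometries and energies stem from OrbMol v2 (a neural network potential). An arrow in the drawing marks a ligand atom that lends electrons to the metal, and neighbouring carbons with arrows are held side-on as one unit. In the starting complex Ir5 bears pentamethylcyclopentadienyl and an amino alkoxide; H5 sits on Ir5, and H1 sits on N1, which also carries a methyl group and a two-carbon chain leading to O6. The ketone C2-O3 lies in a six-membered ring fused to a naphthalene unit and joined through a spiro carbon to a piperidine ring bearing an ethyl group. The whole is neutral, as the charges drawn on the metal and on its ring cancel. At the start and at the end the two molecules lie together as one complex.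

The forecaster saw the drawing, the kind of step, the method and a note on the starting form, and no number. It read H5 on the metal and the acidic H1 on N1 as a pair moving in one concerted, outer-sphere event, with the ketone staying off iridium throughout. The electron-rich ring and the anionic alkoxide arm, it reasoned, made H5 strongly hydridic and pulled the barrier down. The carbonyl worked against this, as its link to the fused aromatic system and donation from the ring oxygen ortho to it weakened the electrophilicity of C2, and the spiro ring near C2 added moderate crowding. It took the start to be a complex held by attraction between H1 and O3, a stabilisation partly paid back on the way to the saddle point, and it pictured hydride movement leading with the proton following. For the end it weighed the lost overlap between aryl ring and carbonyl and an unsaturated metal, eased by donation from the amido nitrogen and the alkoxide, against strong new bonds from carbon and oxygen to hydrogen, and it settled on a slightly uphill step. With the energetics near thermoneutral, it placed the saddle point around the middle of hydride transfer, with C2-H5 long but clearly forming and Ir5-H5 moderately stretched.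

OrbMol v2 imitates ωB97M-V/def2-TZVPD; a small network taught at that level on like steps corrected the electronic energies. Zero-point energy is not part of the electronic energies, and a hydrogen moves in this step. Gas-phase electronic energy is meant, counted from the first minimum. The computation finds a barrier of 20.5 kcal/mol and a return barrier of 14.9 kcal/mol. Just one starting conformer and arrangement of the partners was followed. For the barrier the guess came to 12.0 kcal/mol, 8.5 kcal/mol too low. The second minimum sits 5.6 kcal/mol above the first; on the end minus the start the forecaster named 3.0 kcal/mol, which is 2.6 kcal/mol too low. The hydride still bridges metal and carbon at the transition state, nearer to carbon, while the proton is on the move. In the starting form Ir5-H5 is 1.60 Å, at the top of the barrier 1.92 Å, and the guess of 1.74 Å for Ir5-H5 at the transition state turned out 0.18 Å too short. At the top of the barrier C2-H5 is 1.21 Å, in the final form 1.10 Å; the guess for C2-H5 in the transition structure, 1.58 Å, came out 0.37 Å too long. N1-H1 goes from 1.02 Å in the starting form to 1.17 Å at the top of the barrier, and O3-H1 is 0.98 Å in the final form. The saddle-point length of O3-H1 is left out, as the method fixes it less well. The angle Ir5-H5-C2 is 156° at the top of the barrier, and at the top of the barrier the angle N1-H1-O3 comes to 170°. In the starting form O3-C2 is 1.22 Å, at the top of the barrier 1.33 Å, in the final form 1.42 Å. Ir5-N1 moves from 2.16 Å in the starting form to 2.10 Å at the top of the barrier and to 1.95 Å in the final form; at the top of the barrier Ir5-O6 measures 2.00 Å; it is 2.06 Å in the starting form and 1.97 Å in the final form. Just this one step of the cycle was computed.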